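Question: what does "the barrier" of the ring closure `CC(=O)[N-:6][N+:9](C)=[CH2:4].C[CH:8]=[CH2:1]>>CC(=O)[N:6]1[N:9](C)[CH2:4][C@@H:8](C)[CH2:1]1` mean, and which numbers can stand for it?

Two bonds have to be made: C4-C8 forms and N6-C1 forms. In the same step C4-N9 drops to a single bond and C8-C1 drops to a single bond. The partners are `[CH2:4]=[N+:9](C)[N-:6]C(C)=O`, which carries a formal negative charge on N6 and a formal positive charge on N9, and the alkene `C=CC`. The new bonds tie both ends of the alkene to the two ends of the chain C4, N9, N6, so the product `CC(=O)N1C[C@H](C)CN1C` holds a five-membered ring. The transition state has the exo shape.

There is one saddle point, yet two things are open. From where is the height counted? And what does each level of theory make of the same geometries?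

A convention comes before any energy: what follows is electronic energy at ωB97M-V/def2-TZVP on geometries from B3LYP-D3(BJ)/def2-SVP in the gas phase wherever nothing else is named, with each barrier counted from the separated molecules. On that convention the calculation gives a barrier in electronic energy above the separated molecules at ωB97M-V/def2-TZVP//B3LYP-D3(BJ)/def2-SVP in the gas phase that comes to 13.3 kcal/mol.

Now the starting point of the count. The two partners can meet in a complex ahead of the saddle point, and this complex is a zero of its own. Counting from there yields a barrier in electronic energy above the complex of the two partners at ωB97M-V/def2-TZVP//B3LYP-D3(BJ)/def2-SVP in the gas phase that comes to 13.2 kcal/mol.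

How do the two zeros lie at the level that supplied the geometries? There, counted from the complex of the two partners the barrier in electronic energy at B3LYP-D3(BJ)/def2-SVP in the gas phase is 1.5 kcal/mol higher than counted from the separated molecules. One caution: in a basis of this size each partner borrows the other's basis functions once the two are close, which lowers the complex and the transition state by a few kcal/mol against the separated molecules (basis-set superposition).

Next the level of theory, with the structures held fixed. In the computed series, keeping the structures of the saddle point and of the minima on both sides as B3LYP-D3(BJ)/def2-SVP gave them, the barrier in electronic energy above the separated molecules in the gas phase is 7.8 kcal/mol at B3LYP-D3(BJ)/def2-SVP, 15.8 kcal/mol at B3LYP/6-31G(d), 10.1 kcal/mol at M06-2X/6-31G(d), 12.4 kcal/mol at ωB97X-D/6-311+G(d,p) and 13.3 kcal/mol at ωB97M-V/def2-TZVP.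

What remains is each shift against the geometry's own level. For the first alternative, set against B3LYP-D3(BJ)/def2-SVP, B3LYP/6-31G(d)//B3LYP-D3(BJ)/def2-SVP raises the barrier, counted from the separated molecules, by 8.0 kcal/mol, both in electronic energy in the gas phase. For the second, set against B3LYP-D3(BJ)/def2-SVP, M06-2X/6-31G(d)//B3LYP-D3(BJ)/def2-SVP raises the barrier, counted from the separated molecules, by 2.3 kcal/mol, both in electronic energy in the gas phase. For the third, set against B3LYP-D3(BJ)/def2-SVP, ωB97X-D/6-311+G(d,p)//B3LYP-D3(BJ)/def2-SVP raises the barrier, counted from the separated molecules, by 4.5 kcal/mol, both in electronic energy in the gas phase.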